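`C1CCC(/[CH:3]=[CH:1]/[CH2:8][SiH3:2])C1>>C1CCC([C@@H:3]([SiH3:2])[CH:1]=[CH2:8])C1`

`FC(F)(F)c1ccc(/[CH:3]=[CH:1]/[CH2:8][SiH3:2])cc1>>FC(F)(F)c1ccc([C@@H:3]([CH:1]=[CH2:8])[SiH3:2])cc1`

As drawn, from left to right, either reaction is a 1,3-silyl shift of an allylsilane.

One group is the whole difference between the two drawings: C3 carries a cyclopentyl ring in the cyclopentyl member and a 4-(trifluoromethyl)phenyl ring in the 4-(trifluoromethyl)phenyl member. Worth noting for later: C3 is itself a reacting atom, so the changed group stands directly on an atom that gains a bond. Each reactant is an allylsilane, a three-carbon chain with a double bond between C3 and C1 and a silyl group, Si2 with its three hydrogens, on the methylene end C8. For both reactions the bond changes read the same way. Si2-C3 forms and Si2-C8 breaks, so the silyl group crosses from one end of the chain to the other. C8-C1 rises to a double bond, and C1-C3 drops to a single bond. The cyclopentyl ring is a saturated five-membered ring joined to C3 through one ring carbon. In the other member, C3 is joined to a benzene ring, and the trifluoromethyl group sits para to that link, on the opposite side of the ring. Each product has a terminal alkene, C1 double-bonded to C8, and C3 now bears the silyl group, one hydrogen, that vinyl unit and the varied ring.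

Every barrier below is an electronic energy in the gas phase; the energies at both levels rest on the geometries optimised at B3LYP-D3(BJ)/def2-SVP; for either member a barrier is the height above the reactant at its lowest located minimum; which barrier is the lower is said only for gaps over 1.0 kcal/mol.

At B3LYP-D3(BJ)/def2-SVP the barrier is 51.0 kcal/mol for the cyclopentyl member and 47.5 kcal/mol for the 4-(trifluoromethyl)phenyl member: the two lie 3.5 kcal/mol apart, and the 4-(trifluoromethyl)phenyl member has the lower barrier.

At B3LYP-D3(BJ)/def2-TZVP, the cyclopentyl member has a barrier of 49.8 kcal/mol and the 4-(trifluoromethyl)phenyl member one of 46.2 kcal/mol; between the two lies a gap of 3.6 kcal/mol, the 4-(trifluoromethyl)phenyl member being the lower.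

The barriers move by -1.2 kcal/mol for the cyclopentyl member and by -1.3 kcal/mol for the 4-(trifluoromethyl)phenyl member between B3LYP-D3(BJ)/def2-SVP and B3LYP-D3(BJ)/def2-TZVP; the gap between the two, counted as the 4-(trifluoromethyl)phenyl member's barrier less the cyclopentyl member's, changes from -3.5 kcal/mol to -3.6 kcal/mol, by 0.1 kcal/mol.

With 245 pairs of 186 reactions of this class counted, the same change of level moves a barrier by 1.3 kcal/mol in the median and a pair's gap by 0.1 kcal/mol, sizes without sign; eight of ten gaps move by 0.4 kcal/mol or less; among the 158 pairs with a called gap at B3LYP-D3(BJ)/def2-SVP the order is the same at B3LYP-D3(BJ)/def2-TZVP for 149, the other way round for none and too close to call for 9; the count takes in this pair too.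

Where a further pair of the class comes in, what the gap is at B3LYP-D3(BJ)/def2-SVP serves as the estimate at B3LYP-D3(BJ)/def2-TZVP, and eight of ten stay within 0.4 kcal/mol of that; a barrier by itself moves by 1.3 kcal/mol in the median, at least twice as far as a gap (0.1 kcal/mol); these numbers leave aside how near either level comes to the truth.

The gap of this pair moves by 0.1 kcal/mol, which lies within the 0.4 kcal/mol that covers eight cases of ten; the 4-(trifluoromethyl)phenyl member has the lower barrier at B3LYP-D3(BJ)/def2-SVP and at B3LYP-D3(BJ)/def2-TZVP alike: the order holds.

How often such an estimate holds was counted on some computed cases of the class; for further cases it may hold less often.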